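`O=C[C:8]#[N+:4][S-:3].CC(C)(C)[C:7]#[CH:1]`

A formyl group sits on C8 and a tert-butyl group sits on C7 in `O=C[C:8]#[N+:4][S-:3].CC(C)(C)[C:7]#[CH:1]>>CC(C)(C)[c:7]1[s:3][n:4][c:8](C=O)[cH:1]1`. C1 carries a hydrogen, and N4 stands between C8 and S3. Partner A is `O=C[C:8]#[N+:4][S-:3]`, which bears S3, N4 and C8, and partner B is `[CH:1]#[C:7]C(C)(C)C`, which bears C1 and C7. As drawn, from left to right, this step is a 1,3-dipolar cycloaddition of a nitrile sulfide to an alkyne. Two new bonds have to form, C8-C1 and S3-C7. The product is a five-membered ring that keeps the formyl and tert-butyl groups as substituents. The question for the saddle point is how far each of these two bonds has come, and here bond orders are Wiberg bond orders in the IAO basis and charges are IAO charges, at B3LYP-D3(BJ)/def2-SVP.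

The forecaster reasoned that the formyl group would pull electron density out of partner A and make C8 the more electrophilic end. It reasoned that the filled orbital of partner B would have its larger coefficient on C1, and it concluded that the strongest new interaction should join C8 and C1. The forecaster expected C8-C1 to be further along at the transition state than S3-C7. It thought that the tert-butyl group would hinder close approach at C7, and it thought that sulfur would bond effectively at long distance. A fairly short distance was expected for C8-C1, and S3-C7 should show a smaller fraction of its bond formation. The forecaster judged partner A reactive and partner B a good partner, and it guessed a barrier from that.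

Now to the optimised saddle point, which has 2.11 Å for C8-C1 and 3.50 Å for S3-C7 at the transition state. On the carbon-carbon contact, the forecast of 2.20 Å for C8-C1 came out 0.09 Å too long, which counts as a hit. The forecast of 2.45 Å for S3-C7 came out 1.05 Å too short. For scale, the same two bonds come to a C8-C1 distance of 1.43 Å at the product end of the path and an S3-C7 distance of 1.75 Å.

How far have the new bonds come at the saddle point? The structure there has a C8-C1 bond order of 0.29 at the transition state and an S3-C7 bond order of 0.12. C8-C1 stands at 23% of its change in bond order, and S3-C7 stands at 10% of its change in bond order. The two multiple bonds of the partners stand at a C8-N4 bond order of 2.08 and a C1-C7 bond order of 2.61. Along the path C8-C1 changes before S3-C7. The blind forecast that C8-C1 would be further along than S3-C7 at the transition state has the numbers leaning in its favour: they put C8-C1 ahead, though not by enough on every measure for a firm call. Along the path the bonds change in one stage, and the transition state is early.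

Which partner gives electrons to the other? Partner B has given up 0.09 e of charge at the transition state, and partner A has taken up 0.09 e of charge at the transition state. On the frontier orbitals, the gap from the HOMO of partner A to the LUMO of partner B at B3LYP-D3(BJ)/def2-SVP, 8.2 eV, is larger than the gap from the HOMO of partner B to the LUMO of partner A at B3LYP-D3(BJ)/def2-SVP, 4.1 eV.

What does it cost to bend each partner into shape? For what comes next, energies are given in electronic energy at ωB97M-V/def2-TZVP//B3LYP-D3(BJ)/def2-SVP in the gas phase, unless something else is named, and a barrier is counted from the complex of the two partners. On the cost of bending, the electronic distortion energy of partner A at B3LYP-D3(BJ)/def2-SVP in the gas phase, 8.9 kcal/mol, is larger than that of partner B, 4.4 kcal/mol. Against that cost stands an electronic interaction energy of -14.6 kcal/mol between the two distorted partners at the transition state at B3LYP-D3(BJ)/def2-SVP in the gas phase.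

Then the number any chemist asks for: how high is the barrier? The calculation gives a barrier in electronic energy above the complex of the two partners at ωB97M-V/def2-TZVP//B3LYP-D3(BJ)/def2-SVP in the gas phase that comes to 10.5 kcal/mol. On that height, the blind forecast of 12.0 kcal/mol for the barrier in electronic energy above the complex of the two partners at ωB97M-V/def2-TZVP//B3LYP-D3(BJ)/def2-SVP in the gas phase came out 1.5 kcal/mol too high, which counts as a hit. The step ends with a reaction energy in electronic energy between the minima at the two ends of the path at ωB97M-V/def2-TZVP//B3LYP-D3(BJ)/def2-SVP in the gas phase that comes to -90.8 kcal/mol.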